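How high is the barrier when the amide in this molecule turns over? Here is the drawing: `O=c1cc(ccn1[C@H:1]([C:2](=[O:5])[NH:6][c:3]1[cH:7]cn(n1)C)CC1CCCC1)S(=O)(=O)C(C)C`. The moving part is C2-N6, the bond between the carbonyl carbon and the nitrogen that carries H6 and, through C3, a methylpyrazole ring. The motion is a rotation about the bond from carbon to nitrogen in an N-aryl amide. On its other side C2 holds O5 and C1, and C1 carries a cyclopentylmethyl arm and the nitrogen of a pyridone ring with an isopropyl sulfonyl group. The source of both geometries and energies is OrbMol v2, which is a neural network potential. The side of O5 is held by H6 at the start and by C3 at the end.

The forecaster read the start as the less favoured cis amide, with the pyrazole ring anti to the carbonyl oxygen and pressed against the crowded C1, and the end as the ordinary trans arrangement. It judged the end clearly lower, as the ring would leave the bulky C1 and the hydrogen on C7 could make a weak contact with O5 while the ring lay coplanar with the amide. It also saw H6 turning toward C1, where it could reach the pyridone carbonyl oxygen in a hydrogen bond. It began from the usual preference of a simple anilide for the trans form and added these extras on top. It traced the barrier to the lost donation of the nitrogen lone pair into the carbonyl, a donation already weakened by the ring competing for that pair, with nothing around the lone molecule to support the polar planar form; it was probably mistaken in calling that ring electron-poor, since an N-methylpyrazole is usually classed as π-rich. It estimated the climb from the trans side and subtracted the energy gap to reach a figure for this strained start. At the saddle it pictured the lone pair orthogonal to the carbonyl system and the nitrogen partly pyramidal, with the axis losing its double-bond character and stretching.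

Here is what the calculation found. The potential was trained to match ωB97M-V/def2-TZVPD. The torsion angle O5-C2-N6-H6 runs from about 10° through 76° at the saddle to about 175°. Gas-phase electronic energy is meant, measured from the first minimum. The turn costs a 14.7 kcal/mol barrier. The barrier rests on a single starting conformer. On the barrier the forecaster offered 12.5 kcal/mol, which is 2.2 kcal/mol too low. The end lies 1.5 kcal/mol above the start, leaving 13.2 kcal/mol for the reverse step. On the end minus the start the forecaster gave -5.5 kcal/mol, which is 7.0 kcal/mol too low.

The geometry comes next. At the transition state C2-N6 reads 1.44 Å; it is 1.37 Å at the start and 1.36 Å at the end. The forecast of 1.44 Å for the axis at the saddle point met the computed value. The angle sum at N6 moves from 360° through about 340° at the transition state to 359°. At the saddle point both groups on N6 lean toward O5, one on each face of the carbonyl plane. At the transition state the dihedral angle O5-C2-N6-C3 comes to -53°; it is about -175° at the start and about 5° at the end. The neighbours of the amide deserve a look too. N6-C3 turns as well on the way: the departure from flat about N6-C3 moves from about 65° at the start to about 40° at the transition state and to about 0° at the end. At the saddle point C2-C1 measures 1.52 Å; it is 1.54 Å at the start and 1.54 Å at the end. Just one of the two ways over the top was followed.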